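Question: in the step `CC(=O)[N-:4][N+:9](C)=[CH2:1].Cl[C:5]#[CH:7]>>CC(=O)[N:4]1[N:9](C)[CH2:1][C:5](Cl)=[CH:7]1`, which bonds change between which labelled atoms, and what barrier does the calculation give for it?

In the azomethine imine `[CH2:1]=[N+:9](C)[N-:4]C(C)=O`, an acetyl group sits on N4 and a methyl group on N9, and in the alkyne `[CH:7]#[C:5]Cl` a chlorine atom sits on C5 and a hydrogen atom on C7. As drawn, from left to right, this step is a 1,3-dipolar cycloaddition of an azomethine imine to an alkyne. The azomethine imine is a chain of three atoms: N4 bears the formal negative charge, N9 bears the formal positive charge, and C1 is a methylene end joined to N9 by a double bond. The alkyne joins C5 and C7 by a triple bond. Two bonds form: C1-C5 joins the methylene end to the carbon bearing chlorine, and N4-C7 joins the nitrogen bearing the acetyl group to the carbon bearing hydrogen. C1-N9 drops to a single bond, and C5-C7 is a double bond in the product `CC(=O)N1C=C(Cl)CN1C`. That product is a five-membered ring with no formal charge on either nitrogen.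

The level is B3LYP-D3(BJ)/def2-SVP throughout, and the kind of energy is electronic; the geometries are those optimised in the gas phase, and a solvent model enters by single-point energies on them; a barrier is counted from the separated molecules. In the gas phase this step's barrier is 6.9 kcal/mol; in a conductor-like polarizable continuum model of acetonitrile it is 9.1 kcal/mol: a change of +2.2 kcal/mol. In the class as counted, 187 steps, the shift of the barrier has +3.1 kcal/mol as its median and +1.7 kcal/mol to +5.7 kcal/mol as the span of eight in ten; this step is one of the counted; it lies within that span. If a further step of this class is in question, the barrier in the conductor-like model of acetonitrile is estimated as the one in the gas phase plus 3.1 kcal/mol, the margin being 2.6 kcal/mol, the farthest that the span runs from its median; the margin is as wide as the shift scatters in the class and says nothing of a model's accuracy; the margin of this class is larger than half of its median shift (2.6 kcal/mol against 3.1 kcal/mol): in eight of ten counted steps the barrier shifts the same way, by +1.7 kcal/mol at one end and +5.7 kcal/mol at the other. This step's barrier by the rule is 6.9 kcal/mol plus 3.1 kcal/mol, which is 10.0 kcal/mol; the barrier computed in the conductor-like model of acetonitrile is 9.1 kcal/mol, a distance of 0.9 kcal/mol, inside the margin; the barrier in the gas phase, left as it is, lies 2.2 kcal/mol from the value computed in the conductor-like model of acetonitrile.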